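`CC(=O)c1ccc(/[C:6](=[CH:7]/[CH:5]=[CH2:4])[CH:8]=[CH2:2])cc1>>CC(=O)c1ccc([C:6]2=[CH:8][CH2:2][CH2:4][CH:5]=[CH:7]2)cc1`

`C1CC1/[C:6](=[CH:7]/[CH:5]=[CH2:4])[CH:8]=[CH2:2]>>C1CC1[C:6]1=[CH:8][CH2:2][CH2:4][CH:5]=[CH:7]1`

Read from left to right, both reactions drawn here are of one class: each is a 6 pi electrocyclic ring closure.

What stays the same in the 4-acetylphenyl member and the cyclopropyl member is the carbon chain that reacts. It runs C4, C5, C7, C6, C8, C2, six carbons in a row, and both of its ends, C4 and C2, are methylene ends. Each reactant is an open-chain triene. In both members one new bond forms, C4-C2, and it joins the two ends of the chain. No bond breaks outright. C5-C7 rises to a double bond and C6-C8 rises to a double bond. C4-C5, C7-C6 and C8-C2 each drop to a single bond.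

The one group that differs stands on C6. In the 4-acetylphenyl member it is a benzene ring joined to C6 through one ring carbon, with an acetyl group on the ring carbon opposite. In the cyclopropyl member it is a three-membered carbon ring joined to C6 through one of its carbons. C6 is an inner atom of the chain and gains no new neighbour. It stands next to C8, and C8 is bonded to C2, one end of the new bond. The product of each member is a six-membered carbon ring holding two double bonds, and the group stays on that ring as a substituent on one of the double-bond carbons.

All barriers here are electronic energies in the gas phase; each structure is the one optimised at B3LYP-D3(BJ)/def2-SVP, whatever the level of its energy; at 1.0 kcal/mol or less a gap counts as too close to call; a barrier means, for both members, the height above the reactant at its lowest located minimum. For the 4-acetylphenyl member the barrier at M06-2X/def2-TZVP is 29.3 kcal/mol, for the cyclopropyl member it is 30.7 kcal/mol, a gap of 1.4 kcal/mol with the 4-acetylphenyl member as the lower. At ωB97M-V/def2-TZVP, the 4-acetylphenyl member has a barrier of 29.2 kcal/mol and the cyclopropyl member one of 30.5 kcal/mol; the gap is 1.3 kcal/mol, and the lower barrier is the 4-acetylphenyl member's. Between M06-2X/def2-TZVP and ωB97M-V/def2-TZVP the two barriers move by -0.1 kcal/mol (the 4-acetylphenyl member) and -0.2 kcal/mol (the cyclopropyl member); taken as the cyclopropyl member's barrier less the 4-acetylphenyl member's, the gap is +1.4 kcal/mol at M06-2X/def2-TZVP and +1.3 kcal/mol at ωB97M-V/def2-TZVP, a move of 0.1 kcal/mol. Across 146 counted pairs of 97 reactions in this class, by size, the median move is 0.2 kcal/mol for a barrier and 0.2 kcal/mol for a gap, and eight gaps of ten move by 0.4 kcal/mol or less; the order that is called at M06-2X/def2-TZVP, in 76 pairs, stands at ωB97M-V/def2-TZVP in 58, is turned round in none and is too close to call in 18; this pair is one of those counted. When a further pair of the class is taken up, the gap at ωB97M-V/def2-TZVP is usually found within 0.4 kcal/mol of the gap at M06-2X/def2-TZVP; a barrier's own median move, 0.2 kcal/mol, does not exceed a gap's 0.2 kcal/mol; what is counted is what the change of level does to a pair's gap, not the error of either level. Worked on this pair: a move of 0.1 kcal/mol, within the allowance of 0.4 kcal/mol; the order of the two holds, with the 4-acetylphenyl member the lower at M06-2X/def2-TZVP as at ωB97M-V/def2-TZVP.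

How often such an estimate holds was counted on some computed cases of the class; for further cases it may hold less often.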